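`CN1CC[C@@H](N(C)C(=O)N2CC[C@H:1]([N:6]([CH3:2])[C:4]([c:3]3ccc(-c4ccc(S(C)(=O)=O)cc4)s3)=[O:5])C2)C1`

A thiophene ring on C3 and the carbonyl oxygen O5 sit on C4, while the ring carbon C1 of a pyrrolidine and the methyl carbon C2 sit on N6, in `CN1CC[C@@H](N(C)C(=O)N2CC[C@H:1]([N:6]([CH3:2])[C:4]([c:3]3ccc(-c4ccc(S(C)(=O)=O)cc4)s3)=[O:5])C2)C1`. The motion is a turn about the bond from carbon to nitrogen in a tertiary amide. Atom N6 carries three carbon neighbours and no hydrogen, and C4 carries O5, C3 and N6. Beyond C3, the thiophene ring bears a phenyl ring with a methylsulfonyl group at its far end. Beyond C1, the pyrrolidine ring nitrogen leads through a urea to a second pyrrolidine ring, which bears a methyl group on its nitrogen. One drawing serves for both ends of the path, and no bond forms or breaks along it. The origin of both energies and geometries is a neural network potential, OrbMol v2. The drawing leaves several matters open. Which group ends up beside O5? What happens to C4-N6 on the way up, and does N6 keep its shape? Does the thiophene ring stay still while C1 and C2 swing around the axis? What does the passage cost, and how do the two ends compare?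

C1 and C2 trade places: C1 is on the side of O5 at the outset, C2 at the finish. At the outset the dihedral angle O5-C4-N6-C1 is about 5°, at the top 64°, at the finish about 160°. The torsion angle O5-C4-N6-C2 moves from about -155° through -67° at the top to about -5°. At the top C1 and C2 straddle the carbonyl plane and lean toward O5. C4-N6 runs from 1.37 Å at the outset to 1.44 Å at the top and to 1.36 Å at the finish. The total of the bond angles around N6 goes from 358° at the outset to about 335° at the top and to 358° at the finish. At the outset C4-O5 is 1.22 Å, at the top 1.21 Å, at the finish 1.22 Å. The bond from the carbonyl carbon to the thiophene ring answers the third question. C4-C3 is 1.49 Å at the outset, 1.46 Å at the top and 1.49 Å at the finish. A turn about C4-C3 comes with the motion. OrbMol v2 mimics ωB97M-V/def2-TZVPD. The energies complete the account. Barriers start from the starting form, as gas-phase electronic energy. The passage over the top requires a barrier of 10.1 kcal/mol. The path was traced from one starting conformer. The end lies at 0.9 kcal/mol against the start, which counts as level. Only one of the two paths over the top was calculated.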